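Start with what sits around the reacting atoms in `C#C[C@@H:6](C#N)[NH2:4]`. C6 is a carbon with four different neighbours: an ethynyl group, a cyano group, the amino nitrogen N4 and the hydrogen H6. N4 is bonded directly to C6 and carries two hydrogens of its own. In the product `C#C[C-:6](C#N)[NH3+:4]` the hydrogen H6 has moved over to the neighbouring nitrogen. C6-H6 breaks and N4-H6 forms. C6 is then drawn with a negative charge and N4 with a positive one, side by side in one molecule. The three reacting atoms, C6, N4 and H6, make up a ring of three atoms at the transition state.

What would one expect from these drawings alone? The forecaster reasoned that the cyano and ethynyl groups should spread the negative charge on the carbon and make its hydrogen easier to remove. It reasoned that separated charges with no surroundings to help them would still cost energy, and that the hydrogen would have to bridge the two atoms at an acute angle with poor overlap. From these two sides the forecaster guessed a value for the barrier. The forecaster thought that the carbon would have to let go and flatten before the nitrogen lone pair could take hold of the hydrogen, so it expected the bond to carbon to change before the bond to nitrogen. The forecaster judged that an energetically costly shift should have a late transition state. The forecaster pictured the hydrogen moving across in a single continuous motion, so it expected one stage with nothing in between.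

Now the path itself, from the reactant end. Two conventions are needed for it: the level is B3LYP-D3(BJ)/def2-SVP in the gas phase and the energies are given in electronic energy, unless something else is named; a barrier is counted from the minimum at the reactant end of the path, and the bond orders are of Wiberg's kind, in the IAO basis. The thing to look at near the start of the stretch is where H6 stands between its two partners: 1% into the stretch of the path in which the bonds change, the electronic energy at B3LYP-D3(BJ)/def2-SVP in the gas phase stands at 30.8 kcal/mol above the minimum at the reactant end of the path; N4-H6 is 1.63 Å long (bond order 0.03), C6-H6 is 1.12 Å long (0.82).

Next, where does the top of the hill lie? In the calculation, the transition state comes at 59% of the stretch of the path in which the bonds change. The height found there is a barrier of 60.1 kcal/mol in electronic energy above the minimum at the reactant end of the path at B3LYP-D3(BJ)/def2-SVP in the gas phase. The second method, applied to the same geometries, gives a barrier of 63.9 kcal/mol in electronic energy above the minimum at the reactant end of the path at ωB97M-V/def2-TZVP//B3LYP-D3(BJ)/def2-SVP in the gas phase. On the height, the blind forecast of 48.0 kcal/mol for the barrier in electronic energy above the minimum at the reactant end of the path at B3LYP-D3(BJ)/def2-SVP in the gas phase came out 12.1 kcal/mol too low. On the position of the saddle point, the blind forecast that the transition state would be late does not hold: judged by how far the bond changes have come, the transition state is central.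

Beyond the top, the question is again how H6 is shared between carbon and nitrogen: 75% into the stretch of the path in which the bonds change, the electronic energy at B3LYP-D3(BJ)/def2-SVP in the gas phase stands at 57.4 kcal/mol above the minimum at the reactant end of the path; N4-H6 is 1.10 Å long (bond order 0.65), C6-H6 is 1.47 Å long (0.19).

Do the two bonds change one after the other? The calculation marks the midpoint of each change: C6-H6 reaches half of its change at 49% of the stretch of the path in which the bonds change, and N4-H6 reaches half of its change at 55% of that stretch. On the sequence, the blind forecast that C6-H6 would change before N4-H6 along the path has the numbers leaning in its favour: they put C6-H6 ahead, though not by enough on every measure for a firm call. On the shape of the path, the forecast that the path would run in one stage holds: the path has a single stage.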